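Groups first, straight off the drawing. In `Fc1cc(F)cc([C:1]([CH:4]=[C:5]=[O:2])=[O:8])c1` the carbonyl oxygen O8 sits on C1, and C1 also carries a phenyl ring with a fluorine at both meta positions. C4 carries a hydrogen and links C1 to C5, the ketene carbon, which is double-bonded to O2 and to C4. In `C[C:10]#[CH:3]` the alkyne end C3 carries a hydrogen, and the other alkyne carbon, C10, carries a methyl group. The whole step, with its labels, is `Fc1cc(F)cc([C:1]([CH:4]=[C:5]=[O:2])=[O:8])c1.C[C:10]#[CH:3]>>C[c:10]1[c:5](=[O:2])[cH:4][c:1](-c2cc(F)cc(F)c2)[o:8][cH:3]1`. The step drawn here, read from left to right, is a [4+2] cycloaddition of an alpha-oxoketene with an alkyne to a 4H-pyran-4-one.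

The product `C[c:10]1[cH:3][o:8][c:1](-c2cc(F)cc(F)c2)[cH:4][c:5]1=[O:2]` holds a six-membered ring with one oxygen and five carbons. Two bonds are new on the product side: O8-C3, which joins the carbonyl oxygen to the hydrogen-bearing alkyne carbon, and C5-C10, which joins the ketene carbon to the methyl-bearing alkyne carbon. The step breaks no bond outright. O8-C1 drops to a single bond, and O8 is now the ring oxygen between C1 and C3. C1-C4 rises to a double bond. C4-C5 drops to a single bond. C3-C10, a triple bond on the left, is a double bond on the right. C5, with O2 on it, is now the ring ketone carbon between C4 and C10. The methyl group on C10 stands next to that ketone carbon, and the hydrogen on C3 stands next to the ring oxygen. The fluorinated phenyl ring on C1 also stands next to the ring oxygen.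

All energies are electronic energies in the gas phase; both levels are run on one set of geometries, from B3LYP-D3(BJ)/def2-SVP; a reaction energy is the difference between the separate, relaxed molecules of the two sides. At B3LYP-D3(BJ)/def2-SVP this step's reaction energy is -62.7 kcal/mol; at ωB97M-V/def2-TZVP it is -55.6 kcal/mol; that is a shift of +7.1 kcal/mol. Within the class, over 277 counted steps, the shift has a median of +6.0 kcal/mol, eight of ten from +4.5 kcal/mol to +7.2 kcal/mol; among those counted, this step lies inside that span. On a further step of the class, the class's rule gives that step's reaction energy at ωB97M-V/def2-TZVP as the one at B3LYP-D3(BJ)/def2-SVP plus 6.0 kcal/mol, with a margin of 1.5 kcal/mol, that span's farthest reach from its median; such a margin covers the move from one level to the other and says nothing of the error left at the second. This step by the rule: -62.7 kcal/mol plus 6.0 kcal/mol comes to -56.7 kcal/mol, against -55.6 kcal/mol at ωB97M-V/def2-TZVP, 1.1 kcal/mol away, inside the margin.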